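Start at the reactant end of the path, with both molecules as drawn and every bond still in its place: `COC(=O)C[N+:8](=[CH2:9])[O-:1].C[CH:3]=[CH2:5]>>COC(=O)C[N:8]1[CH2:9][C@H:3](C)[CH2:5][O:1]1`. The step drawn here, read from left to right, is a 1,3-dipolar cycloaddition of a nitrone to an alkene.

Read the left-hand molecule from the ester end. A methyl ester sits on a methylene carbon, and that carbon is tied to N8. N8 carries a formal plus charge, a double bond to the methylene carbon C9, and a single bond to O1, which carries a formal minus charge. The right-hand molecule is a small alkene: C3 bears the methyl group and is double-bonded to the bare methylene end, C5.

On the right of the arrow the formal charges are gone. Two new bonds have formed, C9-C3 and O1-C5, and N8, C9, C3, C5 and O1 make up a ring of five atoms. C9-N8 drops to a single bond, and C3-C5 drops to a single bond. The ring keeps the link between N8 and O1, the ester arm stays on N8, and the methyl group stays on C3. This path runs through the exo transition state.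

Two conventions apply to all the numbers from here on. Unless something else is named, barriers are counted from the complex of the two partners and given in electronic energy, in the gas phase, at B3LYP-D3(BJ)/def2-SVP. Bond orders are Wiberg bond orders in the IAO basis. The path has a single stage.

On the climb, the atoms to watch are C9 and C3, and O1 and C5, the pairs that end up bonded in the ring. 24% into the stretch of the path in which the bonds change, the electronic energy at B3LYP-D3(BJ)/def2-SVP in the gas phase stands at 9.3 kcal/mol above the complex of the two partners; C9-C3 is 2.48 Å long (bond order 0.14), O1-C5 is 2.38 Å long (0.13).

Where does the transition state lie? 48% of the stretch of the path in which the bonds change lies before the transition state.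

How high is the barrier that a chemist has to get over? The calculation gives a barrier of 13.8 kcal/mol at B3LYP-D3(BJ)/def2-SVP in the gas phase, in electronic energy, above the complex of the two partners. Beside that figure stands a barrier of 17.4 kcal/mol at ωB97M-V/def2-TZVP//B3LYP-D3(BJ)/def2-SVP in the gas phase, in electronic energy, above the complex of the two partners.

How far have the two forming bonds come at the transition state? At the transition state the two forming bonds stand, on average, at 38% of their change in bond order; under 40% counts as early and over 60% as late, so it is early; the per cent of the stretch measures something else, the place on the way.

On the far side of the barrier, the same atom pairs, C9 and C3, O1 and C5, are the ones to read. 98% into the stretch of the path in which the bonds change, the electronic energy at B3LYP-D3(BJ)/def2-SVP in the gas phase stands at 18.7 kcal/mol below the complex of the two partners; C9-C3 is 1.61 Å long (bond order 0.94), O1-C5 is 1.61 Å long (0.87).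

At 98% of that stretch the path is not yet at its end: the energy there lies 7.7 kcal/mol above the minimum at the product end of the path. The step as a whole comes with a reaction energy of -26.4 kcal/mol at B3LYP-D3(BJ)/def2-SVP in the gas phase, in electronic energy, between the minima at the two ends of the path.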